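What does the step `COc1cccc([C@:1]2(C(F)(F)F)[CH2:8][C:2](=O)[O:4]2)c1>>COc1cccc([C:1](C(F)(F)F)=[O:4])c1.O=[C:2]=[CH2:8]` do to its four-membered ring, how high is its barrier, and what does its transition state look like?

The forecaster could see the structures, the bonds that change, the level and the medium; it could see no number of the calculation. The reactant `COc1cccc([C@:1]2(C(F)(F)F)[CH2:8][C:2](=O)[O:4]2)c1` holds a ring of four atoms: C1, C8, C2 and O4. C1 bears the trifluoromethyl group and the methoxyphenyl ring, C2 is the carbonyl carbon, and C8 is a methylene group. C8-C1 and O4-C2 break, which leaves the ketone `COc1cccc([C:1](=[O:4])C(F)(F)F)c1` and ketene, `[CH2:8]=[C:2]=O`. C1 keeps its bond to O4, and C2 keeps its bond to C8. C1-O4 rises to a double bond, and C8-C2 rises to a double bond. The step drawn here, read from left to right, is a [2+2] cycloreversion of a beta-lactone to a ketene and a carbonyl compound.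

From the structures the forecaster reasoned that stretching C8-C1 would put positive character on C1. The ring oxygen and the methoxyphenyl ring should stabilize that charge. It judged that these two donors would outweigh the trifluoromethyl group. Negative character on C8 should spread onto the carbonyl. The forecaster argued that breaking O4-C2 would put acylium character on C2 and alkoxide character on O4, and that this would be less favourable. It concluded that C8-C1 should be stretched much further at the transition state, and that O4-C2 should be only modestly lengthened beyond an ordinary ester distance. The forecaster pictured one bond largely broken and the other partly stretched; it concluded that the transition state as a whole would be central. The forecaster reasoned that the trifluoromethyl group would make the ketone carbonyl a poor sink for the lost ring bonds, and that the barrier should pay for this.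

Now to the calculation. Unless something else is named, an energy here is an electronic energy at PBE0-D3(BJ)/def2-TZVP on geometries from B3LYP-D3(BJ)/def2-SVP in the gas phase, and a barrier is counted from the minimum at the reactant end of the path. How high is the climb? The calculation gives a 56.8 kcal/mol barrier in electronic energy above the minimum at the reactant end of the path at PBE0-D3(BJ)/def2-TZVP//B3LYP-D3(BJ)/def2-SVP in the gas phase. The blind forecast of 41.0 kcal/mol for the barrier in electronic energy above the minimum at the reactant end of the path at PBE0-D3(BJ)/def2-TZVP//B3LYP-D3(BJ)/def2-SVP in the gas phase was 15.8 kcal/mol too low. The overall balance of the step is a reaction energy in electronic energy between the minima at the two ends of the path at PBE0-D3(BJ)/def2-TZVP//B3LYP-D3(BJ)/def2-SVP in the gas phase that comes to 29.6 kcal/mol.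

The optimised transition state has a single imaginary frequency of 490i cm-1, and the path runs in one stage. How long are the two breaking bonds? Along the path the optimised structures have C8-C1 measuring 1.55 Å at the reactant end of the path and C8-C1 measuring 2.34 Å at the transition state. The forecast of 2.15 Å for C8-C1 was 0.19 Å too short. The opposite side of the ring has O4-C2 measuring 1.38 Å at the reactant end of the path and O4-C2 measuring 1.72 Å at the transition state. The forecast of 1.75 Å for O4-C2 was 0.03 Å too long, which counts as a hit.

What remains is the look of the transition state. Charges are IAO charges and bond orders are Wiberg bond orders in the IAO basis, at B3LYP-D3(BJ)/def2-SVP. For the two breaking bonds, the bond order of O4-C2 at the transition state, 0.49, is larger than that of C8-C1, 0.31. The two bonds on their way to double bonds show a bond order of 1.37 for C8-C2 at the transition state and a bond order of 1.30 for C1-O4. As for the motion across the saddle point, C8-C1 makes up 29% of the stretching of the two breaking bonds in the imaginary mode, and O4-C2 makes up 71% of the stretching of the two breaking bonds in the imaginary mode. How far have the breaking bonds come? C8-C1 has covered 69% of the way to its product bond order at the transition state, and O4-C2 has covered 52% of the way to its product bond order. The two breaking bonds have made 60% of their change in bond order on average. The blind forecast that the transition state would be central does not hold: this is a late transition state.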